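`COc1ccc([C:2]#[N+:5][O-:6])cc1.C1[CH:9]=[CH:7]1`

Notes on this series, structures first. Every member has the same three-atom chain, C2, N5, O6, and the group that varies sits directly on C2. The other molecule is always `[CH:7]1=[CH:9]C1`, whose double bond joins C7 and C9, with a methylene carbon bridging those two. The 4-methoxyphenyl case serves as the model: `COc1ccc([C:2]#[N+:5][O-:6])cc1.C1[CH:9]=[CH:7]1>>COc1ccc([C:2]2=[N:5][O:6][C@H:7]3C[C@@H:9]23)cc1`. Two bonds form, C2-C9 and O6-C7. C9-C7 drops to a single bond, and C2-N5, drawn as a triple bond in the reactant, is drawn as a double bond in the product. At the transition state the reacting atoms form a ring of five atoms. In the drawn product the three-membered ring stays, fused at C7 and C9 to the new ring.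

What differs is only the group on C2, and the twelve members sort into four sets as drawn. In three members a benzene ring sits on C2 with its extra group one ring bond from the attachment carbon: the 2-methoxyphenyl, 2-chlorophenyl and 2-fluorophenyl members. In four members that group stands two ring bonds away: the 3-fluorophenyl, 3-nitrophenyl, 3-cyanophenyl and 3-methoxyphenyl members. In three it stands three ring bonds away: the 4-methoxyphenyl, 4-nitrophenyl and 4-fluorophenyl members. The isopropyl and cyclopropyl members put a saturated carbon on C2, with no benzene ring at all.

What would the structures lead one to expect? The forecaster reasoned that the decisive interaction would run from a high-lying occupied orbital of the three-membered ring to the empty orbital of the dipole. It reasoned that whatever pulled density away from C2 would lower the barrier, and that whatever fed density into the dipole would raise it. The forecaster expected that the barrier would climb from the 4-nitrophenyl member to the 3-nitrophenyl member and on to the 3-cyanophenyl member. The 2-chlorophenyl member should come next, and the 2-fluorophenyl member should stand just above it. The forecaster argued that a halogen beside C2 would withdraw density and twist the ring out of conjugation. The 3-fluorophenyl member should follow, with the 4-fluorophenyl member above it. The forecaster reasoned that fluorine at the para place would partly cancel its own pull by donation. Then should come the 2-methoxyphenyl member and the 3-methoxyphenyl member. The isopropyl member should stand above those two, and the cyclopropyl member should stand above isopropyl. The forecaster expected that the 4-methoxyphenyl member would stand above all the others, with its full donation into the dipole.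

Now the calculation. Throughout, energies are given in electronic energy at ωB97M-V/def2-TZVP//B3LYP-D3(BJ)/def2-SVP in the gas phase, unless something else is named, and a barrier is counted from the separated molecules.

The blind forecast that the barriers would rise in the order the 4-nitrophenyl member, the 3-nitrophenyl member, the 3-cyanophenyl member, the 2-chlorophenyl member, the 2-fluorophenyl member, the 3-fluorophenyl member, the 4-fluorophenyl member, the 2-methoxyphenyl member, the 3-methoxyphenyl member, the isopropyl member, the cyclopropyl member and the 4-methoxyphenyl member stays open: the calculation does not settle it: in rising order of the barrier in electronic energy above the separated molecules at ωB97M-V/def2-TZVP//B3LYP-D3(BJ)/def2-SVP in the gas phase: the 3-nitrophenyl member, 8.9 kcal/mol, and the 4-nitrophenyl member, 9.0 kcal/mol, and the 3-cyanophenyl member, 9.1 kcal/mol, and the isopropyl member, 9.1 kcal/mol, and the 3-fluorophenyl member, 9.3 kcal/mol, and the 2-fluorophenyl member, 9.4 kcal/mol, and the 3-methoxyphenyl member, 9.4 kcal/mol, and the 4-fluorophenyl member, 9.4 kcal/mol, and the cyclopropyl member, 9.4 kcal/mol, and the 4-methoxyphenyl member, 9.6 kcal/mol, and the 2-chlorophenyl member, 9.7 kcal/mol, and the 2-methoxyphenyl member, 9.7 kcal/mol, about the same.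

The whole span is a range of 0.8 kcal/mol between the lowest and the highest value of the barrier in electronic energy above the separated molecules at ωB97M-V/def2-TZVP//B3LYP-D3(BJ)/def2-SVP in the gas phase in the series. Worth keeping beside it is a range of 0.9 kcal/mol between the lowest and the highest value of the barrier in electronic energy above the separated molecules at B3LYP-D3(BJ)/def2-SVP in the gas phase in the series. The calculation also has a barrier of 4.9 kcal/mol in electronic energy above the separated molecules at B3LYP-D3(BJ)/def2-SVP in the gas phase for the 3-nitrophenyl member. Next to that goes a barrier of 5.8 kcal/mol in electronic energy above the separated molecules at B3LYP-D3(BJ)/def2-SVP in the gas phase for the 2-methoxyphenyl member.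

What do the reaction energies look like across the sets? Begin with a reaction energy for the 3-nitrophenyl member of -77.8 kcal/mol in electronic energy between the separate, relaxed molecules of the two sides at ωB97M-V/def2-TZVP//B3LYP-D3(BJ)/def2-SVP in the gas phase. Beside it stands a reaction energy for the 4-nitrophenyl member of -77.1 kcal/mol in electronic energy between the separate, relaxed molecules of the two sides at ωB97M-V/def2-TZVP//B3LYP-D3(BJ)/def2-SVP in the gas phase. The cyano group brings a reaction energy for the 3-cyanophenyl member of -77.4 kcal/mol in electronic energy between the separate, relaxed molecules of the two sides at ωB97M-V/def2-TZVP//B3LYP-D3(BJ)/def2-SVP in the gas phase. On the saturated side there is a reaction energy for the isopropyl member of -74.7 kcal/mol in electronic energy between the separate, relaxed molecules of the two sides at ωB97M-V/def2-TZVP//B3LYP-D3(BJ)/def2-SVP in the gas phase. Then comes a reaction energy for the cyclopropyl member of -75.1 kcal/mol in electronic energy between the separate, relaxed molecules of the two sides at ωB97M-V/def2-TZVP//B3LYP-D3(BJ)/def2-SVP in the gas phase. The para methoxy group gives a reaction energy for the 4-methoxyphenyl member of -75.2 kcal/mol in electronic energy between the separate, relaxed molecules of the two sides at ωB97M-V/def2-TZVP//B3LYP-D3(BJ)/def2-SVP in the gas phase. The ortho methoxy group gives a reaction energy for the 2-methoxyphenyl member of -73.7 kcal/mol in electronic energy between the separate, relaxed molecules of the two sides at ωB97M-V/def2-TZVP//B3LYP-D3(BJ)/def2-SVP in the gas phase.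

One convention before bonds and charges: by bond order is meant the Wiberg bond order in the IAO basis, by charge the IAO charge, at B3LYP-D3(BJ)/def2-SVP. The transition state is early in all twelve members.

How far have the new bonds come? C2-C9 has covered 22% of the way to its product bond order at the transition state of the 3-nitrophenyl member, and O6-C7 has covered 17% of the way to its product bond order. Now the ortho methoxy case. C2-C9 has covered 24% of the way to its product bond order at the transition state of the 2-methoxyphenyl member, and O6-C7 has covered 19% of the way to its product bond order.

Then the distance across O6-C7 at the saddle point. The optimised structures have O6-C7 at 2.45 Å at the transition state of the 3-nitrophenyl member, O6-C7 at 2.44 Å at the transition state of the 4-nitrophenyl member and O6-C7 at 2.40 Å at the transition state of the 2-methoxyphenyl member.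

Now the charge on O6, member against member. The calculation has a charge of -0.29 e on O6 at the transition state of the 3-nitrophenyl member, a charge of -0.31 e on O6 at the transition state of the 4-methoxyphenyl member and a charge of -0.33 e on O6 at the transition state of the isopropyl member. The cyclopropyl ring stands with a charge of -0.33 e on O6 at the transition state of the cyclopropyl member.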